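`COc1ccc([N:3]2[CH2:6][CH2:8][C:7]2=O)cc1`

Nitrogen N3 carries a phenyl ring with a methoxy group opposite the point of attachment, and it is also bonded to the carbonyl carbon C7 and to the methylene carbon C6. The reaction as drawn is `COc1ccc([N:3]2[CH2:6][CH2:8][C:7]2=O)cc1>>COc1ccc([N:3]=[C:7]=O)cc1.[CH2:6]=[CH2:8]`. The step drawn here, read from left to right, is a [2+2] cycloreversion of a beta-lactam to an alkene and an isocyanate. The reactant is a cyclic amide with a four-membered ring of N3, C6, C8 and C7. C7 bears the carbonyl oxygen and links N3 to the methylene carbon C8, while C6 and C8 carry hydrogens alone beyond the ring. Two bonds break: C8-C7, between a methylene carbon and the carbonyl carbon, and C6-N3, between the other methylene carbon and the nitrogen. The ring opens into two molecules, ethene and an aryl isocyanate. C8-C6 rises to a double bond in ethene. N3-C7 rises to a double bond in the isocyanate, where C7 now bears two double bonds, one to N3 and one to oxygen, and N3 bears the aryl group and C7.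
Gas phase, electronic energies, barriers from the reactant at its lowest located minimum; the geometries come from B3LYP-D3(BJ)/def2-SVP. +0.3 kcal/mol: by so much this step's barrier moves from B3LYP/def2-SVP, 56.1 kcal/mol, to B3LYP-D3(BJ)/def2-SVP, 56.4 kcal/mol. Over 43 steps of the class, computed alike, that change has a median of 0.0 kcal/mol; its middle eight tenths run from -0.4 kcal/mol to +0.3 kcal/mol: this step lies at the upper edge of that span. The class's median move is small, 0.0 kcal/mol, so it is the allowance that counts; for a next step of this class computed alike, add the class's median to its barrier at B3LYP/def2-SVP and allow 0.4 kcal/mol either way for the barrier at B3LYP-D3(BJ)/def2-SVP: the sum lay that near in eight of ten or more of the steps counted. With nothing added this step's barriers at B3LYP/def2-SVP and at B3LYP-D3(BJ)/def2-SVP lie 0.3 kcal/mol apart; the sum with the median, 56.1 kcal/mol, is 0.3 kcal/mol off, within the allowance. This step is itself among the 43 steps counted.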